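`N#Cc1ccc([N:1]=[N+:3]=[N-:9])cc1.C1CC1[C:8]#[CH:6]`

How high is the barrier of this step, and how far does that number differ from one level of theory to another?

Two bonds have to be made, N1-C8 and N9-C6, and no bond is marked to break. The step as drawn is `N#Cc1ccc([N:1]=[N+:3]=[N-:9])cc1.C1CC1[C:8]#[CH:6]>>N#Cc1ccc(-[n:1]2[n:3][n:9][cH:6][c:8]2C2CC2)cc1`. As drawn, from left to right, this step is a 1,3-dipolar cycloaddition of an azide to an alkyne. In the azide, N1 carries the benzene ring with its cyano group, N3 stands in the middle of the chain and N9 is its end. In the alkyne, C8 carries the cyclopropyl ring and C6 carries the hydrogen. N1 meets C8 and N9 meets C6, so a five-membered ring of N1, N3, N9, C6 and C8 stands in the product. At the saddle point the reacting atoms form a ring of five atoms. That saddle point and the minima on both sides were optimised at B3LYP-D3(BJ)/def2-SVP, and every other level is a single point on those geometries. What barrier does the optimisation level give? What do the other levels give? How far does each of them lie from the reference?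

The level is B3LYP-D3(BJ)/def2-SVP in the gas phase, the energies are given in electronic energy and a barrier is counted from the separated molecules, unless something else is named. The calculation places the step at a 12.5 kcal/mol barrier above the separated molecules, in electronic energy at B3LYP-D3(BJ)/def2-SVP in the gas phase. The single points come next, one level after another. The opening one yields a 16.6 kcal/mol barrier above the separated molecules, in electronic energy at B3LYP/6-31G(d)//B3LYP-D3(BJ)/def2-SVP in the gas phase. The next gives a 15.7 kcal/mol barrier above the separated molecules, in electronic energy at B3LYP-D3(BJ)/def2-TZVP//B3LYP-D3(BJ)/def2-SVP in the gas phase. A further level brings a 12.6 kcal/mol barrier above the separated molecules, in electronic energy at PBE0-D3(BJ)/def2-SVP//B3LYP-D3(BJ)/def2-SVP in the gas phase. Two levels remain, and one of them has a 19.1 kcal/mol barrier above the separated molecules, in electronic energy at M06-2X/6-311+G(d,p)//B3LYP-D3(BJ)/def2-SVP in the gas phase. The other arrives at a 21.6 kcal/mol barrier above the separated molecules, in electronic energy at M06-2X/def2-TZVP//B3LYP-D3(BJ)/def2-SVP in the gas phase.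

What energy separates the two sides of the step? The reference has a reaction energy that comes to -69.8 kcal/mol between the separate, relaxed molecules of the two sides, in electronic energy at B3LYP-D3(BJ)/def2-SVP in the gas phase. The single points, in the same sequence, begin with a reaction energy that comes to -64.7 kcal/mol between the separate, relaxed molecules of the two sides, in electronic energy at B3LYP/6-31G(d)//B3LYP-D3(BJ)/def2-SVP in the gas phase. Next stands a reaction energy that comes to -62.4 kcal/mol between the separate, relaxed molecules of the two sides, in electronic energy at B3LYP-D3(BJ)/def2-TZVP//B3LYP-D3(BJ)/def2-SVP in the gas phase. The following level has a reaction energy that comes to -78.8 kcal/mol between the separate, relaxed molecules of the two sides, in electronic energy at PBE0-D3(BJ)/def2-SVP//B3LYP-D3(BJ)/def2-SVP in the gas phase. Then comes a reaction energy that comes to -69.7 kcal/mol between the separate, relaxed molecules of the two sides, in electronic energy at M06-2X/6-311+G(d,p)//B3LYP-D3(BJ)/def2-SVP in the gas phase. The sequence closes with a reaction energy that comes to -66.8 kcal/mol between the separate, relaxed molecules of the two sides, in electronic energy at M06-2X/def2-TZVP//B3LYP-D3(BJ)/def2-SVP in the gas phase.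

Now for the barriers again, each set against the reference. With B3LYP-D3(BJ)/def2-SVP as the reference, B3LYP/6-31G(d)//B3LYP-D3(BJ)/def2-SVP gives a barrier, counted from the separated molecules, that is 4.1 kcal/mol higher, in electronic energy in the gas phase. In the next case, with B3LYP-D3(BJ)/def2-SVP as the reference, B3LYP-D3(BJ)/def2-TZVP//B3LYP-D3(BJ)/def2-SVP gives a barrier, counted from the separated molecules, that is 3.2 kcal/mol higher, in electronic energy in the gas phase. For the following level, with B3LYP-D3(BJ)/def2-SVP as the reference, PBE0-D3(BJ)/def2-SVP//B3LYP-D3(BJ)/def2-SVP moves the barrier, counted from the separated molecules, by no more than 0.1 kcal/mol, in electronic energy in the gas phase: the two values count as about the same. Of the remaining two, with B3LYP-D3(BJ)/def2-SVP as the reference, M06-2X/6-311+G(d,p)//B3LYP-D3(BJ)/def2-SVP gives a barrier, counted from the separated molecules, that is 6.6 kcal/mol higher, in electronic energy in the gas phase. Finally, with B3LYP-D3(BJ)/def2-SVP as the reference, M06-2X/def2-TZVP//B3LYP-D3(BJ)/def2-SVP gives a barrier, counted from the separated molecules, that is 9.1 kcal/mol higher, in electronic energy in the gas phase.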